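`C[C:1]([CH3:6])=[C:9](C)[CH-:7][N+:3]#[C:4]c1ccccc1>>C[C:1](=[CH2:6])/[C:9](C)=[CH:7]\[N:3]=[CH:4]\c1ccccc1`

`C[C:1]([CH3:6])=[C:9](C)[CH-:7][N+:3]#[C:4]C#N>>C[C:1](=[CH2:6])/[C:9](C)=[CH:7]\[N:3]=[CH:4]\C#N`

As drawn, from left to right, either reaction is a [1,6] shift of hydrogen from a methyl group, cis to the dipole on the far carbon of the vinyl group, to the nitrile carbon of a C-vinyl nitrile ylide, giving a 2-azatriene.

Both reactions share one skeleton and one set of bond changes. Each reactant is a neutral ylide built on a chain of six heavy atoms: C6, C1, C9, C7, N3 and C4. C6 is a methyl carbon on C1, which also bears another methyl group and is double-bonded to C9. C9 carries its own methyl group and is joined to C7. C7 holds one hydrogen and the formal negative charge; it is bonded to N3, which holds the formal positive charge and is triple-bonded to C4. H6 passes from C6 to C4: H6-C6 breaks and H6-C4 forms. C6-C1 rises to a double bond, C1-C9 drops to a single bond, and C9-C7 rises to a double bond. The one group that is changed sits directly on C4, an atom that gains a bond in the reaction: the phenyl member has a phenyl group there, the cyano member a cyano group. Each product is a neutral open chain in which N3 is double-bonded to C4, and C4 holds the former H6 and the group.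

Each structure is the one optimised at B3LYP-D3(BJ)/def2-SVP, whatever the level of its energy; at 1.0 kcal/mol or less a gap counts as too close to call; the zero of both barriers is the reactant at its lowest located minimum; the barriers are given in electronic energy, in the gas phase. The barriers at B3LYP-D3(BJ)/def2-SVP are 11.5 kcal/mol for the phenyl member and 13.9 kcal/mol for the cyano member: the two lie 2.4 kcal/mol apart, and the phenyl member has the lower barrier. At ωB97M-V/def2-TZVP the barrier is 14.6 kcal/mol for the phenyl member and 16.6 kcal/mol for the cyano member: the two lie 2.0 kcal/mol apart, and the phenyl member has the lower barrier. Going from B3LYP-D3(BJ)/def2-SVP to ωB97M-V/def2-TZVP, the barrier of the phenyl member moves by +3.1 kcal/mol, that of the cyano member by +2.7 kcal/mol; the gap, the cyano member's barrier less the phenyl member's, goes from +2.4 kcal/mol to +2.0 kcal/mol: a move of 0.4 kcal/mol. With 123 pairs of 113 reactions of this class counted, 2.9 kcal/mol is the median size of a barrier's move and 0.4 kcal/mol that of a gap's; eight of ten gaps move by 0.7 kcal/mol or less; 40 of the pairs have a gap that is called at B3LYP-D3(BJ)/def2-SVP: at ωB97M-V/def2-TZVP the order is kept in 31 of these, turned round in none and too close to call in 9; the class's count takes in this pair too. When a further pair of the class is taken up, the gap at ωB97M-V/def2-TZVP is usually found within 0.7 kcal/mol of the gap at B3LYP-D3(BJ)/def2-SVP; against a gap's 0.4 kcal/mol, a barrier's own median move is 2.9 kcal/mol: twice as much or more; what is counted is what the change of level does to a pair's gap, not the error of either level. Worked on this pair: a move of 0.4 kcal/mol, within the allowance of 0.7 kcal/mol; the phenyl member has the lower barrier at B3LYP-D3(BJ)/def2-SVP and at ωB97M-V/def2-TZVP alike: the order holds.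

How often such an estimate holds was counted on some computed cases of the class; for further cases it may hold less often.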